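`C[C:4]#[CH:7].[H]/N=[C:3](/C)[O:8][CH3:5]`

How high is the barrier for this step, and how far does that number differ from one level of theory to another?

Begin with the ring of atoms in which the bonds change: at the saddle point, H5, C5, O8, C3, C4 and C7 make up a ring of six atoms. The reactants are `[CH:7]#[C:4]C` and `[H]/N=[C:3](/C)[O:8][CH3:5]`. In `[H]/N=[C:3](/C)[O:8][CH3:5]`, C5 is the methyl carbon on O8 and carries H5, while C3 carries the nitrogen, a methyl group and O8. In `[CH:7]#[C:4]C`, C4 carries a methyl group and C7 is the end carbon of the triple bond. Now read around the ring. C5-H5 breaks and H5-C7 forms, which hands the hydrogen to the end carbon. C3-O8 breaks and C3-C4 forms, which joins the two carbon frameworks. C5-O8 rises to a double bond, and C4-C7 ends up as a double bond. The products are `C=O` and `[H]/N=C(/C)C(=C)C`.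

Two questions are open. How high is the saddle point of this six-atom ring above the reactants? And what do other levels give on the very same structures?

The saddle point and the minima on both sides were optimised at B3LYP-D3(BJ)/def2-SVP, and each further level here is a single point on those structures. Unless something else is named, an energy here is an electronic energy at B3LYP-D3(BJ)/def2-SVP in the gas phase, and a barrier is counted from the separated molecules. For this step the calculation finds a barrier of 57.6 kcal/mol in electronic energy above the separated molecules at B3LYP-D3(BJ)/def2-SVP in the gas phase. Between the two sides there is a -18.0 kcal/mol reaction energy in electronic energy between the separate, relaxed molecules of the two sides at B3LYP-D3(BJ)/def2-SVP in the gas phase.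

Now take the dispersion term away and keep the basis set. This step then has a barrier of 65.1 kcal/mol in electronic energy above the separated molecules at B3LYP/def2-SVP//B3LYP-D3(BJ)/def2-SVP in the gas phase. The two sides are separated by a -15.4 kcal/mol reaction energy in electronic energy between the separate, relaxed molecules of the two sides at B3LYP/def2-SVP//B3LYP-D3(BJ)/def2-SVP in the gas phase. At B3LYP-D3(BJ)/def2-SVP, in electronic energy, the D3(BJ) dispersion term lowers the barrier, counted from the separated molecules, by 7.5 kcal/mol.

One further level remains, with another functional and another basis set. Here the step has a barrier of 69.4 kcal/mol in electronic energy above the separated molecules at M06-2X/def2-TZVP//B3LYP-D3(BJ)/def2-SVP in the gas phase. The two sides are separated by a -12.2 kcal/mol reaction energy in electronic energy between the separate, relaxed molecules of the two sides at M06-2X/def2-TZVP//B3LYP-D3(BJ)/def2-SVP in the gas phase. Finally, set against B3LYP-D3(BJ)/def2-SVP, M06-2X/def2-TZVP//B3LYP-D3(BJ)/def2-SVP raises the barrier, counted from the separated molecules, by 11.8 kcal/mol, both in electronic energy in the gas phase.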